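The labels in `C[C@@H:4](c1c(F)c(F)c(F)c(F)c1F)[c:8]1[n:3][o:7][c:6](=O)[o:2]1>>C[C@@H:4](c1c(F)c(F)c(F)c(F)c1F)[N:3]=[C:8]=[O:2].O=[C:6]=[O:7]` name the bonds that have to change: C4-N3 forms, and C4-C8, N3-O7 and C6-O2 break. As drawn, from left to right, this step is a loss of carbon dioxide from a dioxazolone to an isocyanate (the Lossen type). The five-membered ring of the reactant holds C8, N3, O7, C6 and O2, and C6 also carries an oxygen outside the ring. C4, which bears a methyl group and a pentafluorophenyl ring, is bonded to C8. On the product side, C4 is bonded to N3 of the isocyanate, and C6 leaves with O7 in carbon dioxide. C8-O2 gains double-bond character, and O7-C6 gains double-bond character. How high is the saddle point that links these two ends? And what becomes of that height when the kind of energy, the level or the medium is changed?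

A height needs a convention: energies are given in electronic energy at ωB97M-V/def2-TZVP//B3LYP-D3(BJ)/def2-SVP in the gas phase, unless something else is named, and a barrier is counted from the reactant at its lowest located minimum. On that footing, the step has a 42.6 kcal/mol barrier in electronic energy above the reactant at its lowest located minimum at ωB97M-V/def2-TZVP//B3LYP-D3(BJ)/def2-SVP in the gas phase.

Take the kinds of energy in turn. With zero-point energy included, the step has a 39.5 kcal/mol barrier in electronic energy with zero-point energy above the reactant at its lowest located minimum at ωB97M-V/def2-TZVP//B3LYP-D3(BJ)/def2-SVP in the gas phase. The enthalpy of activation is the enthalpy difference between the saddle point and the reactant, which carries the vibrational and thermal terms on top of the electronic energy. Enthalpy comes next, with a 40.2 kcal/mol barrier in enthalpy above the reactant at its lowest located minimum at ωB97M-V/def2-TZVP//B3LYP-D3(BJ)/def2-SVP in the gas phase. In free energy the step has a 38.7 kcal/mol barrier in free energy (harmonic, 1 atm) above the reactant at its lowest located minimum at ωB97M-V/def2-TZVP//B3LYP-D3(BJ)/def2-SVP in the gas phase. Treating the low modes after Grimme gives a 38.8 kcal/mol barrier in free energy (low modes after Grimme, 1 atm) above the reactant at its lowest located minimum at ωB97M-V/def2-TZVP//B3LYP-D3(BJ)/def2-SVP in the gas phase. A change of standard state brings a 38.7 kcal/mol barrier in free energy (harmonic, 1 M) above the reactant at its lowest located minimum at ωB97M-V/def2-TZVP//B3LYP-D3(BJ)/def2-SVP in the gas phase. With the low modes treated after Grimme, that standard state brings a 38.8 kcal/mol barrier in free energy (low modes after Grimme, 1 M) above the reactant at its lowest located minimum at ωB97M-V/def2-TZVP//B3LYP-D3(BJ)/def2-SVP in the gas phase. The level of the geometries has a ladder of its own. There, going from electronic energy to electronic energy with zero-point energy at B3LYP-D3(BJ)/def2-SVP in the gas phase lowers the barrier, counted from the reactant at its lowest located minimum, by 3.1 kcal/mol, and going from electronic energy to enthalpy at B3LYP-D3(BJ)/def2-SVP in the gas phase lowers the barrier, counted from the reactant at its lowest located minimum, by 2.4 kcal/mol. Likewise, going from electronic energy to free energy (harmonic, 1 atm) at B3LYP-D3(BJ)/def2-SVP in the gas phase lowers the barrier, counted from the reactant at its lowest located minimum, by 3.9 kcal/mol, and going from electronic energy to free energy (low modes after Grimme, 1 atm) at B3LYP-D3(BJ)/def2-SVP in the gas phase lowers the barrier, counted from the reactant at its lowest located minimum, by 3.8 kcal/mol.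

Now the level of theory, with the geometries left as they are. Keeping the structures of the saddle point and of the minima on both sides as B3LYP-D3(BJ)/def2-SVP gave them, the barrier in electronic energy above the reactant at its lowest located minimum in the gas phase is 38.2 kcal/mol at B3LYP-D3(BJ)/def2-SVP, 48.9 kcal/mol at M06-2X/6-31G(d), 46.4 kcal/mol at M06-2X/def2-TZVP, 45.9 kcal/mol at PBE0-D3(BJ)/def2-SVP and 42.6 kcal/mol at ωB97M-V/def2-TZVP. Measured against the level of the geometries, going from B3LYP-D3(BJ)/def2-SVP to M06-2X/6-31G(d)//B3LYP-D3(BJ)/def2-SVP, in electronic energy in the gas phase, raises the barrier, counted from the reactant at its lowest located minimum, by 10.6 kcal/mol. Next, going from B3LYP-D3(BJ)/def2-SVP to M06-2X/def2-TZVP//B3LYP-D3(BJ)/def2-SVP, in electronic energy in the gas phase, raises the barrier, counted from the reactant at its lowest located minimum, by 8.1 kcal/mol. Finally, going from B3LYP-D3(BJ)/def2-SVP to PBE0-D3(BJ)/def2-SVP//B3LYP-D3(BJ)/def2-SVP, in electronic energy in the gas phase, raises the barrier, counted from the reactant at its lowest located minimum, by 7.6 kcal/mol.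

The continuum solvents come last. For acetonitrile, going from the gas phase to a conductor-like polarizable continuum model of acetonitrile at B3LYP-D3(BJ)/def2-SVP, in electronic energy, moves the barrier, counted from the reactant at its lowest located minimum, by 1.0 kcal/mol, which counts as about the same, and going from the gas phase to the SMD (solvation model based on density) continuum model of acetonitrile at B3LYP-D3(BJ)/def2-SVP, in electronic energy, raises the barrier, counted from the reactant at its lowest located minimum, by 1.2 kcal/mol. For toluene, going from the gas phase to a conductor-like polarizable continuum model of toluene at B3LYP-D3(BJ)/def2-SVP, in electronic energy, moves the barrier, counted from the reactant at its lowest located minimum, by 0.5 kcal/mol, which counts as about the same, and going from the gas phase to the SMD (solvation model based on density) continuum model of toluene at B3LYP-D3(BJ)/def2-SVP, in electronic energy, moves the barrier, counted from the reactant at its lowest located minimum, by 0.7 kcal/mol, which counts as about the same.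

Where does the step lead? The path shows a -48.7 kcal/mol reaction energy in electronic energy between the minima at the two ends of the path at B3LYP-D3(BJ)/def2-SVP in the gas phase. The step ends with a -43.2 kcal/mol reaction energy in electronic energy between the minima at the two ends of the path at ωB97M-V/def2-TZVP//B3LYP-D3(BJ)/def2-SVP in the gas phase.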